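Question: how far along its path does the saddle point of this step lie, and where does that place the step among others of its class?

On the ring of `COC(=O)[c:6]1c(=O)o[cH:3][cH:9][cH:1]1`, C6 carries the methyl ester group and stands next to the ring carbonyl carbon, while C3 carries one hydrogen and stands next to the ring oxygen. Between these two atoms lie C1 and C9, each with one hydrogen, C1 bonded to C6 and C9 bonded to C3. In `C[C:4](C=O)=[CH2:7]`, C4 carries a methyl group and a formyl group, and C7 is a methylene end with two hydrogens. The reaction as drawn is `COC(=O)[c:6]1c(=O)o[cH:3][cH:9][cH:1]1.C[C:4](C=O)=[CH2:7]>>COC(=O)[C@@:6]12C(=O)O[C@@H:3]([CH:9]=[CH:1]1)[C@@:4](C)(C=O)[CH2:7]2`. The step drawn here, read from left to right, is a Diels-Alder reaction of a 2-pyrone with an alkene.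

The answer starts from the atoms that meet. Two bonds form: C6-C7 joins the ester-bearing ring carbon to the methylene end, and C3-C4 joins the ring carbon beside the ring oxygen to the carbon that holds the methyl and formyl groups. No bond breaks in the step as drawn. In the ring, the drawn double bond C6-C1 drops to a single bond, and so does the drawn double bond C9-C3, while C1-C9 rises to a double bond. In the alkene partner, C7-C4 drops to a single bond.

The product `COC(=O)[C@@:6]12C(=O)O[C@@H:3]([CH:9]=[CH:1]1)[C@@:4](C)(C=O)[CH2:7]2` is bicyclic, and C6 and C3 are its bridgehead atoms. Three bridges of two atoms each link them: C1 and C9, now joined by the double bond; C7 and C4, from the alkene partner; and the ring carbonyl carbon with the ring oxygen, carried over unchanged from the pyrone. C6 now has no hydrogen and holds the ester group, the ring carbonyl carbon, C1 and C7. C3 keeps its hydrogen and holds the ring oxygen, C9 and C4. C4 holds the methyl group, the formyl group, C3 and C7, and C7 keeps both its hydrogens between C6 and C4. Each new bond therefore links one atom of the ring to one atom of the alkene partner, and the ester and formyl groups end up on C6 and C4, the two atoms joined through C7.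

At B3LYP-D3(BJ)/def2-SVP in the gas phase: electronic energies, counted from the complex of the two partners; a bond's progress is the share made of its change in Wiberg bond order between the path's two ends. This step's barrier is 22.6 kcal/mol and its reaction energy -12.2 kcal/mol. The saddle point in numbers: C6-C7 2.10 Å (bond order 0.46) and C3-C4 2.27 Å (bond order 0.33). On the mean the two forming bonds have come 42% of their way at the saddle point; the 181 steps of its class computed alike show a median of 40%, eight of ten between 37% and 43%: this step lies at the upper edge of that span, within a point of its end. Halved at the median of their reaction energies, -14.4 kcal/mol, these steps show a median of 40% at the saddle points of the more downhill half and of 41% in the other half: within a point of each other: in this class the two halves do not part; this step is of the less downhill half. Its class beside two others computed alike, in the order of their median reaction energies; each gives that median and the median of how far the bonds have come at the saddle points: a hydride shift from boron to carbon in the Lewis adduct of a borane and a carbonyl compound, 238 steps: -37.7 kcal/mol, 9%; this step's class, 181 steps: -14.4 kcal/mol, 40%; a 1,5-shift of an acyl group from oxygen to nitrogen, 35 steps: -6.4 kcal/mol, 37%. Within 3 points of the median of this step's class: there lie eight of ten or more of its steps, and so much a next step of the class has to allow for. This step's reaction energy is better taken from ωB97M-V/def2-TZVP, which on the same geometries gives -21.1 kcal/mol. At ωB97M-V/def2-TZVP the median reaction energy for this step's class would be about -21 kcal/mol in place of -14.4 kcal/mol.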